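`FC(F)[CH2:9][OH:3].C/[N:4]=[CH:5]/c1cccc(C#N)c1>>FC(F)[CH:9]=[O:3].C[NH:4][CH2:5]c1cccc(C#N)c1`

`FC(F)[CH2:9][OH:3].C/[N:4]=[CH:5]/C1OCCO1>>FC(F)[CH:9]=[O:3].C[NH:4][CH2:5]C1OCCO1`

Read from left to right, both reactions drawn here are of one class: each is an uncatalysed transfer of two hydrogens from an alcohol to an imine.

The single change between the two structures is the group on C5 of the imine. In the 3-cyanophenyl member it is a benzene ring with a cyano group meta to the point of attachment. In the 1,3-dioxolan-2-yl member it is a saturated five-membered ring of three carbons and two oxygens, attached through the carbon between the two oxygens. Everything else is common to both members. The alcohol is a two-carbon chain: C9 bears O3, H9, a second hydrogen and a difluoromethyl group, and O3 bears H3. In the imine, N4 carries a methyl group and is double-bonded to C5, which also bears one hydrogen. In each reaction, two bonds form, H9-C5 and H3-N4, and two break, H9-C9 and O3-H3. C9-O3 rises to a double bond, and C5-N4 drops to a single bond. The changed group stands directly on C5, an atom that gains a bond, and none of the group's own bonds forms or breaks. One product of both members is the aldehyde in which C9 carries the difluoromethyl group. The other is a secondary amine: N4 bears the methyl group, the former H3 and C5, and C5 bears two hydrogens, one of them the former H9, and the changed group.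

The barriers are given at B3LYP-D3(BJ)/def2-SVP, in the gas phase, all of them; at 1.0 kcal/mol or less a gap counts as too close to call; for either member a barrier is the height above the separated molecules; no structure is optimised anew for the other kind of energy: geometries and harmonic frequencies are those of B3LYP-D3(BJ)/def2-SVP; a free energy here means 298.15 K and an ideal gas at 1 atm for every molecule; the free energy, unlike the electronic energy, counts that two separate molecules give up free motion to reach one saddle point.

In electronic energy the barrier is 19.2 kcal/mol for the 3-cyanophenyl member and 15.2 kcal/mol for the 1,3-dioxolan-2-yl member, a gap of 4.0 kcal/mol with the 1,3-dioxolan-2-yl member as the lower.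

The barriers in free energy are 29.4 kcal/mol for the 3-cyanophenyl member and 26.7 kcal/mol for the 1,3-dioxolan-2-yl member; between the two lies a gap of 2.7 kcal/mol, the 1,3-dioxolan-2-yl member being the lower.

With the change of the kind of energy the 3-cyanophenyl member's barrier moves by +10.2 kcal/mol and the 1,3-dioxolan-2-yl member's by +11.5 kcal/mol; with its sign, as the 1,3-dioxolan-2-yl member's barrier less the 3-cyanophenyl member's, the gap reads -4.0 kcal/mol and then -2.7 kcal/mol: a move of 1.3 kcal/mol.

Taking the counted pairs of the class together, 192 pairs of 189 reactions, the median size of a barrier's move is 10.4 kcal/mol, that of a gap's move 0.4 kcal/mol; 1.0 kcal/mol or less is the move of eight gaps in ten; of the 103 pairs whose gap is called in electronic energy, the order in free energy is the same in 88, the reverse in none and too close to call in 15; this pair is one of those counted.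

Turning to a further pair of the class, the gap in electronic energy stands for the gap in free energy, give or take 1.0 kcal/mol in eight cases of ten; the barriers themselves move at least twice as far: 10.4 kcal/mol in the median against 0.4 kcal/mol; the 1.0 kcal/mol comes from the spread of the gaps' moves and says nothing of the error of the harmonic treatment.

With 1.3 kcal/mol, the move of this pair's gap lies beyond the allowance of 1.0 kcal/mol; and the order stands: the lower barrier is the 1,3-dioxolan-2-yl member's in electronic energy and in free energy.

How often such an estimate holds was counted on some computed cases of the class; for further cases it may hold less often.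

B3LYP-D3(BJ)/def2-SVP puts the electronic barriers too low: on the same geometries ωB97M-V/def2-TZVP gives 30.4 kcal/mol for the 3-cyanophenyl member and 28.1 kcal/mol for the 1,3-dioxolan-2-yl member. In free energy, by the same corrections as above, they become 40.6 kcal/mol for the 3-cyanophenyl member and 39.6 kcal/mol for the 1,3-dioxolan-2-yl member, so there the two barriers are too close to rank.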